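A sulfur stands on one reacting carbon and a methylene bearing a tert-butoxy group stands on the other, as drawn: `CS[CH:6]=[C:3]=O.CC(C)(C)OC[CH:8]=[O:9]>>CS[C@H:6]1[C:3](=O)[O:9][C@@H:8]1COC(C)(C)C`. As drawn, from left to right, this step is a [2+2] cycloaddition of a ketene with a carbonyl compound to a beta-lactone.

The left-hand molecule is a small one. Its chain runs from the methylthio group to C6, which carries one hydrogen and is double-bonded to C3, and C3 is double-bonded in turn to its own oxygen. C3 therefore has no hydrogen and no substituent beyond those two double bonds. The right-hand molecule is an aldehyde. Its carbonyl carbon C8 carries one hydrogen and a methylene group, and its carbonyl oxygen is O9. That methylene is joined to an ether oxygen, and the ether oxygen to a tert-butyl group, three methyls on one carbon. No bond in that arm changes. Neither molecule has a ring or a stereocentre.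

Two bonds form: C6-C8 joins the substituted end of the ketene to the aldehyde carbon, and C3-O9 joins the central ketene carbon to the aldehyde oxygen. C6-C3 drops to a single bond, and C8-O9 drops to a single bond. The double bond from C3 to its own oxygen stands on both sides of the arrow.

The product has a four-membered ring of three carbons and one oxygen. In it, C6 bears the methylthio group and its hydrogen, C8 bears its hydrogen and the tert-butoxymethyl arm, and C3 is a carbonyl carbon. C6 and C8 are new stereocentres, each drawn with a defined configuration.

The geometries come from B3LYP-D3(BJ)/def2-SVP; the barriers, electronic energies in the gas phase, count from the separated molecules. This step's barrier is 21.4 kcal/mol at B3LYP/def2-SVP and 14.9 kcal/mol at B3LYP-D3(BJ)/def2-SVP: it moves by -6.5 kcal/mol. The class's own record, 357 steps computed alike: a median move of -5.8 kcal/mol, eight of ten from -7.6 kcal/mol to -4.4 kcal/mol: this step lies inside that span. The barrier at B3LYP/def2-SVP with the class's median added came within 1.8 kcal/mol of the barrier at B3LYP-D3(BJ)/def2-SVP in eight of ten or more of these steps: allow for as much on a next step of the class. On this step itself 21.4 kcal/mol with the median added gives 15.6 kcal/mol, 0.7 kcal/mol from the 14.9 kcal/mol at B3LYP-D3(BJ)/def2-SVP: within that allowance.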